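`C[C:5](N)([OH:12])[CH:6](C)CN` goes up on the left of the board, and we take it as the start of the first reaction. `C[CH:2]1[NH:9][C:3](O)(O)[CH2:7]1` goes up right beneath it, as the start of the second reaction. We read the top drawing slowly, atom by atom. It is an open chain, with no ring anywhere. C5 has four neighbours: a methyl group, an amino group, the oxygen O12 of a hydroxyl group, and C6. The hydrogen on O12 is H12, the one hydrogen we call by name. C6 has a methyl group, a hydrogen of its own, and a methylene that carries the second amino group. That makes two amino groups and one hydroxyl group on a branched carbon chain, with eight atoms other than hydrogen in the drawing.

The bottom drawing is a ring. Walking round it we meet C2, N9, C3 and C7, and from C7 we step back to C2, so the ring has four atoms: three carbons and one nitrogen. C2 bears a methyl group and a hydrogen. N9 bears a hydrogen of its own. C3 bears two hydroxyl groups, and C7 is a methylene. Seven atoms other than hydrogen stand in this drawing.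

What stands on the right of each arrow? The first reaction ends as `C[C:5](N)=[O:12]` and `C[CH2:6]CN`. The amide keeps C5 with its methyl and amino groups, and O12 stands on C5 with a double bond and with H12 gone. The other product is a straight three-carbon amine. C6 stands in the middle of its chain, between the methyl group and the methylene that bears the amino group, and H12 is now one of its two hydrogens. Which bonds does that take? Two bonds break and one forms. O12-H12 breaks, C6-H12 forms, and C5-C6 breaks. C5-O12 rises to a double bond. H12 travels from O12 to C6, and the chain comes apart into two fragments. At the transition state the reacting atoms C5, O12, H12 and C6 form a ring of four atoms.

The second reaction ends as `O[C:3](O)=[NH:9]` and `C[CH:2]=[CH2:7]`. The heteroatom product keeps C3 with both hydroxyl groups, and N9 stands on C3 with a double bond and still carries its hydrogen. The other product is a three-carbon alkene, with C2 holding the methyl group and a double bond to C7. Here two bonds break and none forms. C3-C7 breaks and C2-N9 breaks, two ring bonds that share no atom. C2-C7 rises to a double bond, and C3-N9 rises to a double bond. Every hydrogen of the second reaction stays on the atom that carries it at the start. The ring opens into two fragments, and at the transition state the reacting atoms C2, N9, C3 and C7 form a ring of four atoms.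

Where do the two drawings meet? Each begins with a single molecule and ends with two. Each cuts one carbon-carbon bond. Each builds a new double bond from carbon to a heteroatom, to oxygen in the first reaction and to nitrogen in the second. Each has four reacting atoms in its ring at the transition state. And where do they part? The first reaction starts from an open chain, the second reaction from a ring. The first reaction carries two amino groups and one hydroxyl group, the second reaction one ring nitrogen and two hydroxyl groups. The second reaction ends with a new carbon-carbon double bond, and the first reaction ends with a new carbon-hydrogen bond. Side by side on the board, in the first reaction a hydrogen is among the atoms whose bonds form or break, in the second reaction none is; both start from one molecule and end as more than one; the two are paired because their electronic barriers lie within 5.0 kcal/mol, their heavy atoms within three, they share no molecule and are not of one class.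

We look again at the two carbons that give up a carbon neighbour. C5 holds one nitrogen and one oxygen. C3 holds N9 and two oxygens. On the other end of the broken bond, C6 holds only carbons and a hydrogen. C7 holds two hydrogens besides C2 and C3.

Each barrier is counted from the minimum at the reactant end of the path; all stand at ωB97M-V/def2-TZVP on geometries from B3LYP-D3(BJ)/def2-SVP in the gas phase. A frequency calculation at B3LYP-D3(BJ)/def2-SVP gives the zero-point and thermal terms; the temperature is 298.15 K.

From electronic energy to free energy, the first reaction's barrier in kcal/mol reads 70.2 (electronic energy), 64.9 (zero-point energy added), 65.1 (enthalpy), 64.6 (free energy, harmonic, 1 atm), 64.6 (free energy, low modes after Grimme, 1 M).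

For the second reaction, in kcal/mol: 66.8 in electronic energy, 63.4 with zero-point energy, 63.7 as an enthalpy, 63.2 as a free energy (harmonic, 1 atm), 63.2 as a free energy (low modes after Grimme, 1 M).

Each left side on the board holds one molecule. From 1 atm to 1 M neither free-energy barrier moves: in each reaction one species becomes one saddle point. The low modes' treatment after Grimme moves the first reaction's barrier by 0.0 and the second's by 0.0 kcal/mol in the last step, apart from the standard state.

The first reaction's barrier is the higher in both: by 3.4 kcal/mol in electronic energy and by 1.4 kcal/mol in free energy (low modes after Grimme, 1 M), a gap narrower by 2.0 kcal/mol. Zero-point energy changes the first reaction's barrier less the second's by -1.9, the step to enthalpy by -0.1, the step to free energy by 0.0 and the last step by 0.0 kcal/mol: -2.0 kcal/mol in all, from +3.4 kcal/mol in electronic energy to +1.4 kcal/mol in free energy (low modes after Grimme, 1 M); a plus raises the first reaction's barrier against the second's. The largest of the four parts is that of zero-point energy; that step leads in 81 of every 100 pairs of this kind (a hydrogen at the changing bonds in one reaction alone; both from one molecule to more than one) drawn as this one is, computed alike, in which one step leads at all. Adding zero-point energy moves the first reaction's barrier by -5.3 and the second reaction's by -3.4 kcal/mol: the first reaction's step is the lower by 1.9 kcal/mol.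

O12-H12 is the bond inside the hydroxyl group on C5. In the calculation, above 2,500 cm-1 the first reaction has fourteen modes in the reactant and thirteen at the saddle point, the second nine and nine; in both the first count equals the number of bonds to hydrogen atoms; the first reaction has one such mode fewer at its saddle point and one bond to hydrogen that breaks, O12-H12; the second reaction has none fewer and none that breaks. Between the stretches of the bonds to hydrogen and everything else, the first reaction's zero-point step has -6.0 from the modes above 2,500 cm-1 and +0.7 kcal/mol from all other modes together, the second's +0.2 and -3.6 kcal/mol: the part of the modes above 2,500 cm-1 is the lower in the first reaction, by 6.2 kcal/mol. In our pair, where H12 moves from O12 to C6, as in 82 of 100 pairs of this kind, the reaction with a hydrogen among the atoms whose bonds form or break has the lower zero-point step; this share is counted over all pairs of the kind, and asks only which zero-point step is the lower. The modes above 2,500 cm-1 are the stretches of the bonds to hydrogen; in the first reaction the hydrogen whose bond breaks has no such stretch at the saddle point, and that stretch's zero-point energy comes off the barrier; all other modes together take back 4.3 kcal/mol of the 6.2 kcal/mol that the modes above 2,500 cm-1 put between the two zero-point steps.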